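`CC(C)[S@:5](=[O:7])[S:6][CH2:4]c1cccc(C#N)c1`

A: On the sulfur S5 sit an isopropyl group and the oxygen O7; S5 is bonded to S6, and S6 to C4, which carries H4 and a phenyl ring with a meta cyano group: `CC(C)[S@:5](=[O:7])[S:6][CH2:4]c1cccc(C#N)c1>>CC(C)[S:5][OH:7].N#Cc1cccc([CH:4]=[S:6])c1`.

B: What has to change?

A: H4-O7 forms, while H4-C4 and S6-S5 break, C4-S6 rises to a double bond, and S5-O7 drops to a single bond. As drawn, from left to right, this step is a syn elimination of a thiosulfinate over five centres, giving a thiocarbonyl compound and a sulfenic acid. One convention before we go on: by bond order is meant the Wiberg bond order in the IAO basis, by charge the IAO charge, at B3LYP-D3(BJ)/def2-SVP.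

B: What would one expect from the structures alone, before any calculation?

A: The forecaster reasoned that the hydrogen transfer from carbon to oxygen would be the demanding part of the step. It argued that the weak S6-S5 bond and the benzylic position of H4 would keep the barrier down.

B: And the shape of the saddle point?

A: The forecaster pictured H4 roughly midway between C4 and O7. It pictured S6-S5 already stretched past a normal single bond. The forecaster reasoned that a long soft bond would give up its bond order over a small stretch, and that H4 would still be only partly bound to O7. It concluded that S6-S5 would be further along than H4-O7.

B: Then let us look at the optimised structure. How long are the bonds there?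

A: The saddle point has H4-O7 at 1.23 Å and H4-C4 at 1.37 Å and S6-S5 at 2.53 Å at the transition state. The forecast of 1.30 Å for H4-O7 is 0.07 Å longer than the calculated value and counts as a hit. For the sulfur-sulfur stretch, the forecast of 2.60 Å for S6-S5 is 0.07 Å longer than the calculated value and counts as a hit.

B: Where did the breaking bonds start, and where does the new one end?

A: The reactant end has H4-C4 measuring 1.10 Å at the reactant end of the path and S6-S5 measuring 2.22 Å. The product end has H4-O7 measuring 0.98 Å at the product end of the path.

B: How far has each bond come at the saddle point?

A: H4-O7 has made 54% of its change in bond order at the transition state, H4-C4 has made 56% of its change in bond order, and S6-S5 has made 48% of its change in bond order. The blind forecast that S6-S5 would be further along than H4-O7 at the transition state has the numbers leaning against it: they put H4-O7 ahead, though not by enough on every measure for a firm call. Across the three, the three forming and breaking bonds have made 52% of their change in bond order on average at the transition state, and this is a central transition state. The thiocarbonyl end of the molecule shows a bond order of 1.30 for C4-S6 at the transition state.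

B: What moves in the imaginary mode?

A: The saddle point has a single imaginary frequency of 1337i cm-1. H4-O7 makes up 48% of the stretching of the three forming and breaking bonds in the imaginary mode, and H4-C4 makes up 52% of the stretching of the three forming and breaking bonds in the imaginary mode. S6-S5 makes up 0% of the stretching of the three forming and breaking bonds in the imaginary mode.

B: And the hydrogen's two bonds along the whole path?

A: The path runs in one stage, and along the path H4-C4 and H4-O7 change together.

B: What happens to the charges on the sulfinyl group?

A: S5 has 0.92 e on S5 at the reactant end of the path and 0.69 e on S5 at the transition state. O7 has -0.81 e on O7 at the reactant end of the path and -0.65 e on O7 at the transition state.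

B: How high is the pass?

A: The setting, unless another is named: electronic energy, ωB97M-V/def2-TZVP//B3LYP-D3(BJ)/def2-SVP, the gas phase, with a barrier measured from the minimum at the reactant end of the path. The step then has a barrier that comes to 24.0 kcal/mol above the minimum at the reactant end of the path, in electronic energy at ωB97M-V/def2-TZVP//B3LYP-D3(BJ)/def2-SVP in the gas phase. The blind forecast of 26.0 kcal/mol for the barrier in electronic energy above the minimum at the reactant end of the path at ωB97M-V/def2-TZVP//B3LYP-D3(BJ)/def2-SVP in the gas phase lies 2.0 kcal/mol over the calculated value and counts as a hit.

B: And where does the step end?

A: It ends with a reaction energy that comes to 15.8 kcal/mol between the minima at the two ends of the path, in electronic energy at ωB97M-V/def2-TZVP//B3LYP-D3(BJ)/def2-SVP in the gas phase.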